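`C[C:4](=[O:9])[O:7][CH2:3][CH2:8]c1ccc(C#N)cc1`

Study note on one elimination, starting from the drawing. C3 is a methylene carbon that carries the ester oxygen O7. C8 is bonded to C3 and carries H8 and a benzene ring with a cyano group in the para position. O7 is bonded to C4, which also holds the carbonyl oxygen O9 and a methyl group.

The step as drawn: `C[C:4](=[O:9])[O:7][CH2:3][CH2:8]c1ccc(C#N)cc1>>C[C:4]([OH:9])=[O:7].N#Cc1ccc([CH:8]=[CH2:3])cc1`.

As drawn, from left to right, this step is an ester pyrolysis (syn elimination of an acid from a carboxylic or carbonic ester).

H8 moves from C8 to O9, so H8-O9 forms, H8-C8 breaks and C3-O7 breaks. C8-C3 rises to a double bond, O7-C4 rises to a double bond and C4-O9 drops to a single bond. At the transition state the reacting atoms form a ring of six atoms.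

From the structures one would expect a single cyclic transition state with the new double bond conjugated to the aryl ring. That conjugation should bring the barrier down against a simple alkyl acetate. The forecaster reasoned that the cyano group would assist the hydrogen removal and slightly hinder the loosening at C3, so the two effects should partly cancel. The forecaster expected a barrier somewhat below that of an unactivated primary acetate.

For the far end of the step, the forecaster assumed that one molecule becoming two would earn no reward in electronic energy. The forecaster reasoned that losing a carbon-oxygen single bond and a carbon-hydrogen bond, while gaining an oxygen-hydrogen bond and a carbon-carbon pi bond, would leave the balance mildly uphill. The forecaster expected a positive reaction energy.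

What follows is electronic energy at ωB97M-V/def2-TZVP on geometries from B3LYP-D3(BJ)/def2-SVP in the gas phase wherever nothing else is named, with each barrier counted from the reactant at its lowest located minimum.

The calculation finds a barrier in electronic energy above the reactant at its lowest located minimum at ωB97M-V/def2-TZVP//B3LYP-D3(BJ)/def2-SVP in the gas phase that comes to 48.0 kcal/mol.

The blind forecast of 45.0 kcal/mol for the barrier in electronic energy above the reactant at its lowest located minimum at ωB97M-V/def2-TZVP//B3LYP-D3(BJ)/def2-SVP in the gas phase came out 3.0 kcal/mol too low.

Across levels, on the geometries optimised at B3LYP-D3(BJ)/def2-SVP, the saddle point's and those of the minima on both sides, the barrier in electronic energy above the reactant at its lowest located minimum in the gas phase comes to 43.8 kcal/mol at B3LYP-D3(BJ)/def2-SVP, 45.8 kcal/mol at B3LYP/6-31G(d), 44.3 kcal/mol at PBE0-D3(BJ)/def2-SVP, 44.0 kcal/mol at PBE0-D3(BJ)/def2-TZVP and 48.0 kcal/mol at ωB97M-V/def2-TZVP.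

Measured against the geometry's own level, in electronic energy in the gas phase, the change from B3LYP-D3(BJ)/def2-SVP to B3LYP/6-31G(d)//B3LYP-D3(BJ)/def2-SVP raises the barrier, counted from the reactant at its lowest located minimum, by 2.0 kcal/mol.

Next, in electronic energy in the gas phase, the change from B3LYP-D3(BJ)/def2-SVP to PBE0-D3(BJ)/def2-SVP//B3LYP-D3(BJ)/def2-SVP moves the barrier, counted from the reactant at its lowest located minimum, by 0.5 kcal/mol, which counts as about the same.

And in electronic energy in the gas phase, the change from B3LYP-D3(BJ)/def2-SVP to PBE0-D3(BJ)/def2-TZVP//B3LYP-D3(BJ)/def2-SVP moves the barrier, counted from the reactant at its lowest located minimum, by 0.2 kcal/mol, which counts as about the same.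

Solvent comes last, in four settings.

To begin with, going from the gas phase to a conductor-like polarizable continuum model of acetonitrile at B3LYP-D3(BJ)/def2-SVP, in electronic energy, moves the barrier, counted from the reactant at its lowest located minimum, by 0.2 kcal/mol, which counts as about the same.

Then, going from the gas phase to the SMD (solvation model based on density) continuum model of acetonitrile at B3LYP-D3(BJ)/def2-SVP, in electronic energy, moves the barrier, counted from the reactant at its lowest located minimum, by 0.1 kcal/mol, which counts as about the same.

Also, going from the gas phase to a conductor-like polarizable continuum model of toluene at B3LYP-D3(BJ)/def2-SVP, in electronic energy, moves the barrier, counted from the reactant at its lowest located minimum, by 0.1 kcal/mol, which counts as about the same.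

Finally, going from the gas phase to the SMD (solvation model based on density) continuum model of toluene at B3LYP-D3(BJ)/def2-SVP, in electronic energy, moves the barrier, counted from the reactant at its lowest located minimum, by 0.2 kcal/mol, which counts as about the same.

The step ends with a reaction energy of 8.2 kcal/mol in electronic energy between the minima at the two ends of the path at B3LYP-D3(BJ)/def2-SVP in the gas phase.

The calculation then has a reaction energy of 8.9 kcal/mol in electronic energy between the minima at the two ends of the path at ωB97M-V/def2-TZVP//B3LYP-D3(BJ)/def2-SVP in the gas phase.

The step also carries a reaction energy of 16.3 kcal/mol in electronic energy between the separate, relaxed molecules of the two sides at ωB97M-V/def2-TZVP//B3LYP-D3(BJ)/def2-SVP in the gas phase.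

The blind forecast of 12.0 kcal/mol for the reaction energy in electronic energy between the separate, relaxed molecules of the two sides at ωB97M-V/def2-TZVP//B3LYP-D3(BJ)/def2-SVP in the gas phase came out 4.3 kcal/mol too low.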